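`O=c1o[cH:8][cH:5][cH:7][c:4]1C(F)(F)F.Br[C:6]#[CH:1]>>O=C1O[C@@H:8]2[CH:5]=[CH:7][C@@:4]1(C(F)(F)F)[C:6](Br)=[CH:1]2`

`O=c1o[cH:8][cH:5][cH:7][c:4]1Cl.Br[C:6]#[CH:1]>>O=C1O[C@H:8]2[CH:5]=[CH:7][C@:4]1(Cl)[C:6](Br)=[CH:1]2`

The two reactions drawn here belong to one class: read from left to right, each is a Diels-Alder reaction of a 2-pyrone with an alkyne.

The trifluoromethyl member and the chloro member share one alkyne, bromoacetylene, whose C6 carries the bromine and whose C1 carries a hydrogen. Their other molecule has the same skeleton in both: a pyrone, a six-membered ring of five carbons and one oxygen, with a carbonyl group on a carbon next to that oxygen. Around this ring, C8 is bonded to the ring oxygen, and the chain C8, C5, C7, C4 ends at the carbonyl carbon. In both reactions two bonds form, C4-C6 and C8-C1, and no bond is drawn as breaking. Within the pyrone, C4-C7 and C5-C8 drop to single bonds and C7-C5 rises to a double bond. C6-C1, triple in the alkyne, stands as a double bond in the product. The one group that differs is the substituent on C4: a trifluoromethyl group in the trifluoromethyl member, a chlorine atom in the chloro member. It sits on a reacting atom, at one end of the new bond C4-C6. Each product is a bridged bicycle: C4 and C8 are the bridgeheads, linked by the carbonyl carbon and ring oxygen, by the C7-C5 double bond, and by the C6-C1 double bond, with bromine on C6.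

At 1.0 kcal/mol or less a gap counts as too close to call; the kind of energy and the level stay the same throughout: electronic energy, at B3LYP-D3(BJ)/def2-SVP; each structure is the one optimised in the gas phase, and the solvent model is laid on it by a single point; a barrier means, for both members, the height above the separated molecules.

The trifluoromethyl member's barrier stands at 20.5 kcal/mol and the chloro member's at 17.4 kcal/mol in the gas phase: the chloro member has the lower one, by 3.1 kcal/mol.

In a conductor-like polarizable continuum model of toluene the calculation gives 20.8 kcal/mol for the trifluoromethyl member and 17.7 kcal/mol for the chloro member: the two lie 3.1 kcal/mol apart, and the chloro member has the lower barrier.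

The trifluoromethyl member's barrier moves by +0.3 kcal/mol from the gas phase to the conductor-like model of toluene, the chloro member's by +0.3 kcal/mol: taken as the chloro member's barrier less the trifluoromethyl member's, the gap is -3.1 kcal/mol before the change and after, no move to the tenth.

Taking the counted pairs of the class together, 533 pairs of 315 reactions, a gap moves by 0.2 kcal/mol in the median where a barrier moves by 0.7 kcal/mol (sizes alone), and by 0.5 kcal/mol or less in eight pairs of ten; 344 of the pairs have a gap that is called in the gas phase: in the conductor-like model of toluene the order is kept in 320 of these, turned round in none and too close to call in 24; this pair is one of those counted.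

As for a further pair of this class, take the gap in the gas phase as the estimate of the gap in the conductor-like model of toluene, usually to within 0.5 kcal/mol; a single barrier is another matter: its median move, 0.7 kcal/mol, is at least twice the gap's, 0.2 kcal/mol; these numbers are on the change of medium alone, not on how true the continuum model is.

With 0.0 kcal/mol, the move of this pair's gap lies within the 0.5 kcal/mol that eight of ten keep; the pair's order holds: the chloro member has the lower barrier in the gas phase and in the conductor-like model of toluene.

How often such an estimate holds was counted on some computed cases of the class; for further cases it may hold less often.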